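`C=[C:1]=[CH2:4].N=[C:8]=[O:6]>>[H]/N=[C:8]1/[O:6][C:1](=C)[CH2:4]1` Allene, three carbons joined by two double bonds in a row, meets isocyanic acid through its carbon-oxygen double bond. As drawn, C4-C8 forms and C1-O6 forms, which closes a four-membered ring holding one oxygen. The drawing leaves a methylene group and an imine nitrogen outside that ring. As the calculation describes the start, where the path begins, the two partners lie side by side in one complex.

Reactant end of the path, transition state, product end: in that order, the Wiberg orders (IAO basis, at B3LYP-D3(BJ)/def2-SVP) of the bonds that change: C4-C8 0.00, 0.50, 0.96; C1-O6 0.00, 0.24, 1.00; C4-C1 1.95, 1.31, 1.00; C8-O6 1.89, 1.45, 0.99. C4-C8 joins a terminal methylene carbon of allene to the central carbon of isocyanic acid, while C1-O6 ties the middle allene carbon to the oxygen; at the transition state C4-C8, which forms, has gone through 52% of its change in bond order, the most among the bonds that form or break, and C1-O6, which forms, through 24%, the least. Over the bonds that form or break (C4-C8 and C1-O6), and not over those that only change their order, the synchronicity at the transition state comes to 0.62; at 1 all of them would have gone through the same share of their change in bond order.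

In e, and once more in the order reactant end of the path, transition state, product end, the labelled atoms bear these IAO charges, at B3LYP-D3(BJ)/def2-SVP: C4 -0.35, -0.42, -0.33; C1 0.05, 0.24, 0.22; O6 -0.35, -0.49, -0.31; C8 0.50, 0.46, 0.36. O6 is the terminal oxygen of isocyanic acid and ends as the ring oxygen between C8 and C1, and at the transition state O6 is more negative than at the reactant end of the path, by 0.14 e, and than at the product end, by 0.18 e. C1 is the central allene carbon, which keeps its double bond to the unlabelled methylene group outside the ring, and among the labelled atoms C1 has become more positive by 0.19 e on the way to the transition state, more than any other. Reactant end of the path, transition state, product end: in that order, the sum of the Wiberg orders of the changing bonds that end at one atom: O6 (C1-O6 and C8-O6): 1.89, 1.69, 1.99, the transition state's the lowest of the three; C1 (C1-O6 and C4-C1): 1.95, 1.55, 2.00, the transition state's the lowest of the three. Of every 100 labelled atoms, in the steps computed for this set as this one was, that have two or more changing bonds and are more negative at the transition state than at either end of the path, the sum of these bonds' orders is lowest at the transition state, by 0.10 or more against both ends, in 95, neither lowest nor highest by that much in 5, and highest in 0; O6 is one of the 95 with the lowest sum at the transition state. For closing the ring of four reacting atoms, the computed path shows a 52.7 kcal/mol barrier in electronic energy above the separated molecules at ωB97M-V/def2-TZVP//B3LYP-D3(BJ)/def2-SVP in the gas phase.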